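Let us put on the board the bonds to make and break, reading them off the step as drawn, `CC[C:1](=[O:6])[CH-:2][N+:7]#[C:5]C(C)(C)C>>CC[c:1]1[o:6][c:5](C(C)(C)C)[n:7][cH:2]1`: C5-O6 forms, and no bond breaks. Now we go round the neighbouring atoms. C1-O6 drops to a single bond. C2-C1 rises to a double bond. C5-N7 is drawn as a triple bond on the left and as a double bond on the right. The left side carries a formal negative charge on C2 and a formal positive charge on N7, and the right side carries formal charges on none of its atoms. C5 bears the tert-butyl group on both sides, and C1 bears the ethyl group. The drawn product holds a five-membered ring with one oxygen and one nitrogen in it. As drawn, from left to right, this step is a ring closure of a C-acyl nitrile ylide to an oxazole.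

C5-O6 is the new bond on our list, and the energies are still open. How high is the saddle point between these two structures? How much energy separates reactant and product? And how far does each of those numbers differ from level to level on the same structures?

The saddle point and the minima on both sides are optimised at B3LYP-D3(BJ)/def2-SVP, and each further level we take up is a single point on those geometries. Here the level is B3LYP-D3(BJ)/def2-SVP in the gas phase, energies are told in electronic energy and a barrier is measured from the reactant at its lowest located minimum, save where something else is named. For the closure of C5-O6 the calculation gives a barrier of 1.9 kcal/mol at B3LYP-D3(BJ)/def2-SVP in the gas phase, in electronic energy, above the reactant at its lowest located minimum. For the whole step we write down a reaction energy of -39.3 kcal/mol at B3LYP-D3(BJ)/def2-SVP in the gas phase, in electronic energy, between the reactant and the product, each at its lowest located minimum.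

We now take the other levels one after another, beginning with PBE0-D3(BJ)/def2-TZVP. At the saddle point we find a barrier of 1.5 kcal/mol at PBE0-D3(BJ)/def2-TZVP//B3LYP-D3(BJ)/def2-SVP in the gas phase, in electronic energy, above the reactant at its lowest located minimum. Beside it on the board goes a reaction energy of -44.7 kcal/mol at PBE0-D3(BJ)/def2-TZVP//B3LYP-D3(BJ)/def2-SVP in the gas phase, in electronic energy, between the reactant and the product, each at its lowest located minimum. How far is that barrier from where we began? With B3LYP-D3(BJ)/def2-SVP as the reference, PBE0-D3(BJ)/def2-TZVP//B3LYP-D3(BJ)/def2-SVP moves the barrier, counted from the reactant at its lowest located minimum, by no more than 0.4 kcal/mol, in electronic energy in the gas phase: the two values count as about the same.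

Two levels remain, ωB97X-D/def2-TZVP and ωB97M-V/def2-TZVP, and we take them in that order. The saddle point now stands at a barrier of 1.6 kcal/mol at ωB97X-D/def2-TZVP//B3LYP-D3(BJ)/def2-SVP in the gas phase, in electronic energy, above the reactant at its lowest located minimum. The whole step carries a reaction energy of -44.9 kcal/mol at ωB97X-D/def2-TZVP//B3LYP-D3(BJ)/def2-SVP in the gas phase, in electronic energy, between the reactant and the product, each at its lowest located minimum. And the distance from our starting level? With B3LYP-D3(BJ)/def2-SVP as the reference, ωB97X-D/def2-TZVP//B3LYP-D3(BJ)/def2-SVP moves the barrier, counted from the reactant at its lowest located minimum, by no more than 0.3 kcal/mol, in electronic energy in the gas phase: the two values count as about the same.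

On to the last name on our board. Here the calculation has a barrier of 0.6 kcal/mol at ωB97M-V/def2-TZVP//B3LYP-D3(BJ)/def2-SVP in the gas phase, in electronic energy, above the reactant at its lowest located minimum. For the step from end to end we note a reaction energy of -47.8 kcal/mol at ωB97M-V/def2-TZVP//B3LYP-D3(BJ)/def2-SVP in the gas phase, in electronic energy, between the reactant and the product, each at its lowest located minimum. One more time we ask how far this barrier lies from the one we started with. With B3LYP-D3(BJ)/def2-SVP as the reference, ωB97M-V/def2-TZVP//B3LYP-D3(BJ)/def2-SVP gives a barrier, counted from the reactant at its lowest located minimum, that is 1.3 kcal/mol lower, in electronic energy in the gas phase.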